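In the reaction `COc1cc[n:9]cc1.C1CC1[C:2](=[O:5])[O:6][OH:3]>>COc1cc[n+:9]([O-:3])cc1.C1CC1[C:2]([OH:5])=[O:6]`, the nitrogen N9 is a ring atom of a pyridine and has two ring carbons as its neighbours, while the oxygen O3 is the terminal oxygen of a peroxy group, bonded to O6 and carrying H3. The step drawn here, read from left to right, is an oxidation of a pyridine at nitrogen to its N-oxide by a peracid.

The pyridine ring has six atoms, five carbons and one nitrogen. A methoxy group stands on the ring carbon opposite N9. In the peracid, the carbon C2 carries a cyclopropyl group, a double bond to O5 and a single bond to O6. Neither molecule on the left is drawn with a formal charge.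

The right side shows two molecules. One is the N-oxide of the same pyridine, in which O3 is bonded to N9 alone; N9 is drawn with a formal positive charge and O3 with a formal negative charge. The other is cyclopropanecarboxylic acid, in which C2 is bonded to both O5 and O6, and the former H3 stands on O5.

N9-O3 is a new bond, and so is H3-O5. O3-O6 breaks, and O3-H3 breaks. O3 passes from O6 to N9, and H3 passes from O3 to O5. At the carbon C2, the drawn bonds to the two oxygens exchange their character: O6-C2 rises to a double bond, and C2-O5 drops to a single bond. O6, which had two bonded partners on the left, has C2 as its one partner on the right.

One set of geometries, optimised at B3LYP-D3(BJ)/def2-SVP, serves both levels; electronic energies in the gas phase are used throughout; a reaction energy is the difference between the separate, relaxed molecules of the two sides. For this step the calculation gives a reaction energy of -22.9 kcal/mol at B3LYP-D3(BJ)/def2-SVP and of -18.7 kcal/mol at ωB97M-V/def2-TZVP; that is a shift of +4.2 kcal/mol. For this class (58 counted steps), the median shift is +4.1 kcal/mol, with eight of ten between +3.8 kcal/mol and +5.0 kcal/mol; this step, not one of those counted, lies inside that span. For a further step in this class, add 4.1 kcal/mol to its reaction energy at B3LYP-D3(BJ)/def2-SVP to estimate the one at ωB97M-V/def2-TZVP; 0.9 kcal/mol is the margin, as far as that span reaches from the median; what the margin covers is the shift's spread among the counted steps, not the error of either level. On this step: -22.9 kcal/mol plus 4.1 kcal/mol gives -18.8 kcal/mol, where ωB97M-V/def2-TZVP gives -18.7 kcal/mol, a gap of 0.1 kcal/mol, inside the margin; the rule aside, 4.2 kcal/mol separates the value at B3LYP-D3(BJ)/def2-SVP from the value at ωB97M-V/def2-TZVP.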